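When this open chain closes its ring, how far apart are the two closing atoms at the top of the path, and how high is that top? Start with the reaction as drawn: `C/[N:5]=[C:1](\C1CC1)[CH-:9][N+:8]#[C:3]c1cccc(C#N)c1>>C[n:5]1[c:1](C2CC2)[cH:9][n:8][c:3]1-c1cccc(C#N)c1`. The step drawn here, read from left to right, is a ring closure of a C-imidoyl nitrile ylide to an imidazole.

Now read the reactant along the chain, and you will see what is in play. N5 carries a methyl group and is double-bonded to C1. C1 carries a cyclopropyl ring and is joined to C9, which has one hydrogen and the formal negative charge. C9 is bonded to N8, which has the formal positive charge, and N8 is triple-bonded to C3. C3 carries a phenyl ring with a cyano group at its meta position.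

What has to happen? C3-N5 is the one new bond. The product contains a five-membered ring. Compare the two drawings: C9-C1 gains double-bond character, C1-N5 drops to a single bond, and C3-N8 gives up its triple bond. How much of this has happened at the transition state? And do the closing atoms change their charges on the way there?

Bond orders are Wiberg bond orders in the IAO basis and charges are IAO charges, at B3LYP-D3(BJ)/def2-SVP. Take the new bond to begin with. The optimised saddle point has C3-N5 measuring 2.69 Å at the transition state, with a C3-N5 bond order of 0.14. For comparison, the ring in the product has C3-N5 measuring 1.38 Å at the product end of the path. C3-N5 has covered 6% of the way to its product bond order at the transition state.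

What about the other bonds? The transition state shows a C3-N8 bond order of 2.12, a C1-N5 bond order of 1.71 and a C9-C1 bond order of 1.12.

Next, the charges. The electrophilic end of the closure, C3, goes from a charge of 0.02 e on C3 at the reactant end of the path to a charge of 0.13 e on C3 at the transition state. Its partner goes from a charge of -0.33 e on N5 at the reactant end of the path to a charge of -0.34 e on N5 at the transition state.

Where does that place the saddle point on the path? This is an early transition state.

Now you can ask about the height. The level is B3LYP-D3(BJ)/def2-TZVP//B3LYP-D3(BJ)/def2-SVP in the gas phase, the energies are given in electronic energy and a barrier is counted from the reactant at its lowest located minimum, unless something else is named. For this step, the calculation gives a barrier that comes to 1.7 kcal/mol above the reactant at its lowest located minimum, in electronic energy at B3LYP-D3(BJ)/def2-TZVP//B3LYP-D3(BJ)/def2-SVP in the gas phase.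

And where does the step end? The path finishes with a -59.8 kcal/mol reaction energy between the reactant and the product, each at its lowest located minimum, in electronic energy at B3LYP-D3(BJ)/def2-TZVP//B3LYP-D3(BJ)/def2-SVP in the gas phase. For steps of this kind the more reliable ωB97M-V/def2-TZVP puts the reaction energy about 10 kcal/mol lower than B3LYP-D3(BJ)/def2-TZVP does, which would make it about -70 kcal/mol for this step.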